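The problem as set: for the step `C[N:2](C)[C:9](=O)[NH:3][CH2:7]C>>C[N:2](C)[CH2:7]C.O=[C:9]=[NH:3]`, how high is the barrier above the reactant, and where between reactant and products does the transition state stand? The RGD1 data set gives the saddle point and the energies: electronic energies at B3LYP-D3/TZVP in the gas phase, each side as the set optimised it, each molecule on its own. Ours, on the set's geometries, are the bond orders (Wiberg, IAO basis) and the IAO charges, at B3LYP-D3(BJ)/def2-SVP. The set assigned the saddle point to this reaction with a trained classifier, and it reports no path followed from it at a DFT level.

The solution begins with the drawn structures. In the reactant, C9 is bonded to both nitrogens, N2 bearing two methyl groups and N3 bearing a hydrogen and the ethyl carbon C7. In the products, C7 sits on N2 and the fragment holding C9 and N3 is a molecule of its own. C7-N2 forms, C7-N3 breaks and N2-C9 breaks. The reacting atoms N2, C9, N3 and C7 form a ring of four atoms at the transition state.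

From the structures, the forecaster reasoned that so small a ring would force N2 to approach C7 from the side that N3 leaves. It reasoned that a saturated carbon should resist such a displacement, and that no hydrogen transfer would be at hand to ease it. The methyl group on C7 was expected to help only slightly. For the geometry, the forecaster pictured N2-C9 as largely broken, so that the lone pair on N2 would be released to attack C7. The ring was expected to limit how widely N2 and C9 separate. C7-N3 should, in the forecaster's view, be substantially stretched.

The calculation finds a barrier above the reactant that comes to 79.4 kcal/mol. The blind forecast of 88.0 kcal/mol for the barrier came out 8.6 kcal/mol too high. Beside it stand a reaction energy that comes to 21.4 kcal/mol and, for the way back, a reverse barrier above the separate products that comes to 58.0 kcal/mol.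

Next the geometry of the ring. The optimised saddle point shows lengths of 2.20 Å for C7-N2 and 2.17 Å for C7-N3 and 1.50 Å for N2-C9 at the transition state. On the bond to the departing nitrogen: the forecast of 2.10 Å for C7-N3 came out 0.07 Å too short, which counts as a hit. The forecast of 2.30 Å for N2-C9 came out 0.80 Å too long. The bond orders speak to the same two bonds: the bond order of C7-N3 at the transition state, 0.40, is smaller than that of N2-C9, 0.83. As shares of change, C7-N3 stands at 60% of its change in bond order at the transition state, and N2-C9 stands at 26% of its change in bond order. For the new bond, C7-N2 stands at 38% of its change in bond order. The position asked for rests on the mean: on average the three forming and breaking bonds stand at 41% of their change in bond order.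

In short: a barrier of 79.4 kcal/mol above the reactant at B3LYP-D3/TZVP; a central transition state.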